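Question: for the step below, what is the barrier in two kinds of calculation, where does this step stand in its class, and what is to be allowed for on a next step of that class?

On and next to the reacting atoms of `CO[C:3](C)([NH2:2])[CH2:9]O.[NH:5]=[CH2:7]>>[H]/[N:2]=[C:3](\C)OC.O[CH2:9][CH2:7][NH2:5]` sit a methoxy group and a methyl group, both on C3, and a hydroxyl group on C9. Steps of two public data sets, computed anew, with the same pattern of forming, breaking and order-changing bonds between the same elements make up its class.

One molecule, `CO[C:3](C)([NH2:2])[CH2:9]O`, is an open chain built around C3, a carbon with four single bonds: to the oxygen of the methoxy group, to the methyl carbon, to N2 of an amino group and to C9 of a hydroxymethyl group. C3 carries no hydrogen, and N2 carries two, one of them H2. The other molecule, `[CH2:7]=[NH:5]`, is an imine with a double bond between C7 and N5. C7 bears two hydrogens, N5 bears one, and neither atom carries any other group. Both molecules are neutral as drawn, with no formal charge on any atom.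

Two bonds form and two break. C9-C3 breaks and C9-C7 forms, so the hydroxymethyl group passes from C3 to C7. H2-N2 breaks and N5-H2 forms, so H2 passes from N2 to N5. C3-N2 rises to a double bond, and C7-N5 drops to a single bond. At the saddle point the reacting atoms C3, C9, C7, N5, H2 and N2 form a ring of six atoms. The products are `[H]/[N:2]=[C:3](\C)OC`, in which C3 now bears a double bond to N2, and `[NH2:5][CH2:7][CH2:9]O`, whose new C9-C7 bond links the hydroxyl-bearing carbon to a carbon with an amino group.

Geometries from B3LYP-D3(BJ)/def2-SVP; on them electronic energies in the gas phase, barriers from the separated molecules. This step's barrier is 68.3 kcal/mol at M06-2X/def2-TZVP and 70.1 kcal/mol at ωB97M-V/def2-TZVP: it moves by +1.8 kcal/mol. Over 88 steps of the class, computed alike, that change has a median of +1.9 kcal/mol; its middle eight tenths run from +0.4 kcal/mol to +2.6 kcal/mol: this step lies inside that span. What to allow for on a next step of this class computed alike: 1.5 kcal/mol around the barrier at M06-2X/def2-TZVP with the class's median added, as in eight of ten or more of these steps. For this step the sum is 70.2 kcal/mol and the barrier at ωB97M-V/def2-TZVP 70.1 kcal/mol: 0.1 kcal/mol apart, within the allowance; taken as it is, the barrier at M06-2X/def2-TZVP misses that at ωB97M-V/def2-TZVP by 1.8 kcal/mol; this step is itself among the 88 steps counted.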